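Seeing only the drawn reaction, `C[C:4]#[C:3][C:5](O)=[O:1].[H][H]>>C[CH:4]=[C:3]=[C:5](O)[OH:1]`, the forecaster reasoned that dihydrogen would add across the two ends of the conjugated acid in a single cyclic event. What the drawing itself fixes can be stated at once. C4 bears the methyl group and is triple-bonded to C3. C3 is joined to C5, which carries the hydroxyl group and has O1 as its carbonyl oxygen. In the product, C3 is drawn doubly bonded to both C4 and C5, and O1 carries Ha as a second hydroxyl group. Two bonds form, C4-Hb and O1-Ha, and one breaks, Ha-Hb. The six reacting atoms Ha, Hb, C4, C3, C5 and O1 form a ring at the transition state. Partner A is `[H][H]`, which bears Ha and Hb, and partner B is `C[C:4]#[C:3][C:5](=[O:1])O`, which bears O1, C3, C4 and C5.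

The forecaster reasoned that dihydrogen would be a poor partner for a transfer of this kind because its bond is strong and nonpolar. It thought the carboxylic acid group should help somewhat. O1 would accept the protic end of the polarising hydrogen molecule, and C4 would be the electrophilic terminus of the conjugated system. The forecaster reasoned that this polarisation should ease the barrier somewhat. The forecaster judged the step to be moderately exothermic, so the transition state should sit near the middle of the path. It expected the forming bond to oxygen to be shorter than the forming bond to carbon. It thought bonds from oxygen to hydrogen intrinsically shorter, and it expected the proton transfer to oxygen to run ahead of the bonding to carbon.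

The calculation can now be taken item by item, with geometry before energy. It locates a transition state with a single imaginary frequency of 1178i cm-1, and the path runs in one stage. For the breaking bond there is Ha-Hb at 0.76 Å at the reactant end of the path, and then Ha-Hb at 0.96 Å at the transition state. At the carbon end the optimised structure has C4-Hb at 1.52 Å. The forecast of 1.55 Å for C4-Hb was 0.03 Å too long, which counts as a hit. The oxygen end of the same structure shows O1-Ha at 1.35 Å, and the forecast of 1.35 Å for O1-Ha was exactly right, which counts as a hit. The path ends with C4-Hb at 1.10 Å at the product end of the path and O1-Ha at 0.97 Å.

How far the bonds have come is a separate question from their lengths. For that question, the bond orders are of Wiberg's kind, in the IAO basis and the charges are IAO charges, at B3LYP-D3(BJ)/def2-SVP. At the saddle point the three bonds to hydrogen show a bond order of 0.37 for C4-Hb at the transition state, a bond order of 0.35 for O1-Ha and a bond order of 0.48 for Ha-Hb. Along the chain from O1 to C4 stand a bond order of 1.52 for C5-O1, a bond order of 1.10 for C5-C3 and a bond order of 2.25 for C4-C3. C4-Hb stands at 40% of its change in bond order, and O1-Ha stands at 40% of its change in bond order. At the transition state, O1-Ha and C4-Hb are about equally far along, and along the path O1-Ha and C4-Hb change together. The calculation also has a synchronicity of 0.91 at the transition state, and the three forming and breaking bonds have made 44% of their change in bond order on average at the transition state. The blind forecast that the transition state would be central holds: the transition state is central.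

Charge is the next matter. The hydrogen that goes to oxygen starts with 0.02 e on Ha at the reactant end of the path and reaches 0.20 e on Ha at the transition state. The hydrogen that goes to carbon starts with -0.03 e on Hb at the reactant end of the path and reaches -0.09 e on Hb at the transition state. Between the molecules, partner A has given up 0.11 e of charge at the transition state, and partner B has taken up 0.11 e of charge at the transition state. As for the frontier orbitals of the two partners, the gap from the HOMO of partner B to the LUMO of partner A at B3LYP-D3(BJ)/def2-SVP, 9.5 eV, is smaller than the gap from the HOMO of partner A to the LUMO of partner B at B3LYP-D3(BJ)/def2-SVP, 10.4 eV.

There remains the cost of reaching this geometry. Unless something else is named, an energy here is an electronic energy at M06-2X/def2-TZVP on geometries from B3LYP-D3(BJ)/def2-SVP in the gas phase, and a barrier is counted from the separated molecules. Deforming the two molecules comes at a price, and the electronic distortion energy of partner B at B3LYP-D3(BJ)/def2-SVP in the gas phase, 34.9 kcal/mol, is larger than that of partner A, 10.7 kcal/mol. The 10.7 kcal/mol of electronic energy to distort partner A, the 34.9 kcal/mol of electronic energy to distort partner B and the electronic interaction energy of -6.1 kcal/mol between them add up to the barrier of 39.5 kcal/mol in electronic energy above the separated molecules at B3LYP-D3(BJ)/def2-SVP in the gas phase. The final figure of this account is a barrier of 47.8 kcal/mol in electronic energy above the separated molecules at M06-2X/def2-TZVP//B3LYP-D3(BJ)/def2-SVP in the gas phase. The blind forecast of 52.0 kcal/mol for the barrier in electronic energy above the separated molecules at M06-2X/def2-TZVP//B3LYP-D3(BJ)/def2-SVP in the gas phase was 4.2 kcal/mol too high.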